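`F[C:5](=[CH2:9])[CH:4]=[O:1].C1C[CH:3]=[CH:2]O1`

Both reactions use the same partner, `[CH:3]1=[CH:2]OCC1`, a five-membered ring with one oxygen and one double bond between C2 and C3. Both also use the same four-atom chain on the other side, running from the methylene carbon C9 through C5 and C4 to the aldehyde oxygen O1. In each case two bonds form, C9-C2 and O1-C3, and the reacting atoms make a ring of six atoms at an exo transition state. The product is a bicycle in which a new six-membered ring shares the C2-C3 edge with the old five-membered one.

What changes is the halogen on C5. The fluoro member starts from `F[C:5](=[CH2:9])[CH:4]=[O:1]` and the chloro member from `Cl[C:5](=[CH2:9])[CH:4]=[O:1]`. C5 itself takes on no new bond. It is the direct neighbour of C9, which does, and it stands two atoms away from O1.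

That leaves some plain questions. How high is each barrier? What does the halogen do to its neighbour C9? Does the oxygen end of the chain notice the swap?

For the energies, barriers are counted from the separated molecules; unless something else is named they are given in electronic energy, in the gas phase, at ωB97M-V/def2-TZVP//B3LYP-D3(BJ)/def2-SVP. On swapping the halogen, from the chloro member to the fluoro member the barrier in electronic energy above the separated molecules at ωB97M-V/def2-TZVP//B3LYP-D3(BJ)/def2-SVP in the gas phase goes up by 2.7 kcal/mol, from 24.2 kcal/mol to 26.9 kcal/mol.

Now the two transition states. A note on terms: by bond order is meant the Wiberg bond order in the IAO basis, by charge the IAO charge, at B3LYP-D3(BJ)/def2-SVP. The halogen sits next to C9, and the charge on that carbon is the thing to ask about at the start. Here the charge on C9 at the transition state of the chloro member, -0.23 e, is more positive than that at the transition state of the fluoro member, -0.27 e. How do the new bonds and the other reacting atoms compare? By the computed values, the two members are about the same in the share of its change in bond order that C9-C2 has made, the share of its change in bond order that O1-C3 has made, the charge on O1, the charge on C2 and the charge on C3, all at the transition state. Within the chloro member alone, C9-C2 is further along than O1-C3 at the transition state of the chloro member.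

Where does each step end? For the products, the reaction energy in electronic energy between the separate, relaxed molecules of the two sides at ωB97M-V/def2-TZVP//B3LYP-D3(BJ)/def2-SVP in the gas phase for the fluoro member, -29.5 kcal/mol, is higher than that for the chloro member, -31.8 kcal/mol.

The level used for the geometries offers one more check on the barriers: the barrier in electronic energy above the separated molecules at B3LYP-D3(BJ)/def2-SVP in the gas phase for the fluoro member, 19.1 kcal/mol, is higher than that for the chloro member, 17.0 kcal/mol.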